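`C[CH2:1][OH:5].Cc1ccc(C[CH:7]=[O:2])cc1`

Notes on this step, for later. Bonds to make: H1-C7 and H5-O2. Bonds to break: H1-C1 and O5-H5. Here is the reaction as drawn, labels kept, so that everything below can be read off it: `C[CH2:1][OH:5].Cc1ccc(C[CH:7]=[O:2])cc1>>C[CH:1]=[O:5].Cc1ccc(C[CH2:7][OH:2])cc1`. As drawn, from left to right, this step is an uncatalysed transfer of two hydrogens from an alcohol to a carbonyl group.

Start with the alcohol, `C[CH2:1][OH:5]`. C1 holds a methyl group, an unnamed hydrogen, H1 and O5, and O5 holds H5. The other reactant is `Cc1ccc(C[CH:7]=[O:2])cc1`. Here C7 is doubly bonded to O2 and also holds a hydrogen and a methylene group. That methylene group leads to a ring, with a methyl group on the ring carbon opposite. The ring has six atoms and is drawn alike on both sides. Reading across the arrow, H1 moves from C1 to C7 and H5 moves from O5 to O2. C1-O5 rises to a double bond and C7-O2 drops to a single bond. The right side holds `CC=O` and `Cc1ccc(CCO)cc1`. Each side of the arrow holds one alcohol and one carbonyl compound.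

Now to the calculation, with two conventions for everything below. The level is B3LYP-D3(BJ)/def2-SVP in the gas phase, the energies are given in electronic energy and a barrier is counted from the complex of the two partners, unless something else is named. By bond order is meant the Wiberg bond order in the IAO basis. The path runs in one stage.

H1 and H5 are the atoms to watch. For those two atoms, once 2% of the stretch of the path in which the bonds change lies behind, the electronic energy at B3LYP-D3(BJ)/def2-SVP in the gas phase has come to 13.1 kcal/mol above the complex of the two partners; H1-C7 measures 1.86 Å (bond order 0.06), H5-O2 measures 1.65 Å (0.10), H1-C1 measures 1.11 Å (0.87), O5-H5 measures 0.98 Å (0.77).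

How high is the barrier on this path? The calculation gives a 31.0 kcal/mol barrier at B3LYP-D3(BJ)/def2-SVP in the gas phase, in electronic energy, above the complex of the two partners. Beside it stands a 34.8 kcal/mol barrier at ωB97M-V/def2-TZVP//B3LYP-D3(BJ)/def2-SVP in the gas phase, in electronic energy, above the complex of the two partners.

Where does the transition state lie? The transition state comes at 49% of the stretch of the path in which the bonds change. And what do H1-C7, H5-O2, H1-C1 and O5-H5 look like at that point? Once 49% of the stretch of the path in which the bonds change lies behind, the electronic energy at B3LYP-D3(BJ)/def2-SVP in the gas phase has come to 31.0 kcal/mol above the complex of the two partners; H1-C7 measures 1.33 Å (bond order 0.47), H5-O2 measures 1.20 Å (0.43), H1-C1 measures 1.35 Å (0.46), O5-H5 measures 1.18 Å (0.45). How far along are those four bonds by their bond orders? Early or late is judged here by the bond orders: on average the four forming and breaking bonds have come 50% of their way at the transition state (early under 40%, late over 60%), which makes it central; the place on the way, in per cent of the stretch, is a second measure.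

For the former H1 on C7 and the former H5 on O2, once 96% of the stretch of the path in which the bonds change lies behind, the electronic energy at B3LYP-D3(BJ)/def2-SVP in the gas phase has come to 12.9 kcal/mol above the complex of the two partners; H1-C7 measures 1.11 Å (bond order 0.88), H5-O2 measures 0.98 Å (0.76), H1-C1 measures 1.86 Å (0.06), O5-H5 measures 1.63 Å (0.11). The path goes on beyond the point at 96% of that stretch: the energy there is still 12.2 kcal/mol above the minimum at the product end of the path. Next comes a 0.7 kcal/mol reaction energy at B3LYP-D3(BJ)/def2-SVP in the gas phase, in electronic energy, between the minima at the two ends of the path.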